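In `CC(N[CH2:4]O)[CH:1]=[O:3]>>CC1N[CH:4](O)[CH:1]1[OH:3]` the bonds to be made are C4-C1 and O3-H4, and the bond to be broken is C4-H4. By its class are meant the steps of two public data sets, computed anew, that share its pattern of bonds formed, broken and changed in order between the same elements. The reactant, `CC([CH:1]=[O:3])N[CH2:4]O`, is a neutral open chain with a secondary amine nitrogen at its centre, and that nitrogen carries one hydrogen of its own. On one side of the nitrogen stands a methine carbon that bears a methyl group and an aldehyde group. The aldehyde carbon is C1 and its oxygen is O3; C1 is doubly bonded to O3 and carries one hydrogen. On the other side of the nitrogen stands C4, a carbon that bears a hydroxyl group and two hydrogens, one of which is H4. C4 and C1 are thus separated in the chain by the nitrogen and the methine carbon. The change is confined to the hydrogen H4 and the aldehyde group: H4 passes from C4 to O3, C4 bonds to C1, and C1-O3 drops to a single bond. The hydroxyl group on C4, the nitrogen and the methyl group take no part in the list of changing bonds. At the saddle point the reacting atoms C4, H4, O3 and C1 form a ring of four atoms. The product, `CC1N[CH:4](O)[CH:1]1[OH:3]`, holds a new four-membered ring made of the nitrogen, the methine carbon, C4 and C1; C1 now bears a hydroxyl group with O3, and C4 keeps its hydroxyl group and one hydrogen. Geometries from B3LYP-D3(BJ)/def2-SVP; on them electronic energies in the gas phase, barriers from the minimum at the reactant end of the path. 86.0 kcal/mol at B3LYP/def2-SVP, 85.9 kcal/mol at B3LYP-D3(BJ)/def2-SVP: this step's barrier moves by -0.1 kcal/mol between the two. Among the 95 steps of its class computed alike the median move is -0.5 kcal/mol; between -1.4 kcal/mol and 0.0 kcal/mol lie eight of ten: this step lies inside that span. Between B3LYP/def2-SVP and B3LYP-D3(BJ)/def2-SVP the class's median move is small, -0.5 kcal/mol: on a next step of this class computed alike it is the allowance that counts: 0.9 kcal/mol around the barrier at B3LYP/def2-SVP with the median added, as in eight of ten or more of these steps. On this step itself 86.0 kcal/mol with the median added gives 85.5 kcal/mol, 0.4 kcal/mol from the 85.9 kcal/mol at B3LYP-D3(BJ)/def2-SVP: within that allowance; taken as it is, the barrier at B3LYP/def2-SVP misses that at B3LYP-D3(BJ)/def2-SVP by 0.1 kcal/mol; this step is itself among the 95 steps counted.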